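In `CC(=O)[C:6]#[N+:7][O-:5].FC(F)(F)[C:3]#[CH:1]>>CC(=O)[c:6]1[n:7][o:5][cH:1][c:3]1C(F)(F)F`, the bonds that have to be made are C6-C3 and O5-C1, and none is broken. The step drawn here, read from left to right, is a 1,3-dipolar cycloaddition of a nitrile oxide to an alkyne. The nitrile oxide `CC(=O)[C:6]#[N+:7][O-:5]` contains a chain of three atoms: C6 is triple-bonded to N7, which carries the positive formal charge, and N7 is singly bonded to O5, which carries the negative one. The other substituent on C6 is an acetyl group, attached through its carbonyl carbon. The alkyne `[CH:1]#[C:3]C(F)(F)F` is terminal: C1 carries one hydrogen, and C3, its triple-bonded partner, carries a trifluoromethyl group. The product `CC(=O)[c:6]1[n:7][o:5][cH:1][c:3]1C(F)(F)F` is a neutral isoxazole, a five-membered ring containing O5, N7, C6, C3 and C1. The new C6-C3 bond joins the carbon bearing the acetyl group to the carbon bearing the trifluoromethyl group, which places these two substituents on neighbouring ring atoms. The new O5-C1 bond joins the ring oxygen to the carbon bearing the hydrogen. C6-N7 and C3-C1, both triple bonds on the reactant side, are each drawn as a double bond in a Kekulé structure of the ring. The formal charges on N7 and O5 are gone on the product side. The geometries come from B3LYP-D3(BJ)/def2-SVP and stay the same at both levels; all energies are electronic energies in the gas phase; each reaction energy is taken between the separate, relaxed molecules of the two sides. The reaction energy of this step is -87.3 kcal/mol at M06-2X/def2-TZVP, -90.8 kcal/mol at ωB97M-V/def2-TZVP: the reaction energy shifts by -3.5 kcal/mol. For this class (231 counted steps), the shift has a median of -4.8 kcal/mol, eight of ten from -5.4 kcal/mol to -3.9 kcal/mol; this step, one of those counted, lies over that span. As to a further step of the class, the class's rule gives its reaction energy at ωB97M-V/def2-TZVP as the one at M06-2X/def2-TZVP less 4.8 kcal/mol, give or take 0.9 kcal/mol (how far the span above reaches from its median); what the margin covers is the shift's spread among the counted steps, not the error of either level. On this step: -87.3 kcal/mol less 4.8 kcal/mol gives -92.1 kcal/mol, where ωB97M-V/def2-TZVP gives -90.8 kcal/mol, 1.3 kcal/mol away, outside the margin.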